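Let me begin with what the forecaster could see, and what it could not. It could see the structures, the bonds that change, the level, the medium and the question asked. It could see no number from the calculation, and you should put yourself in that same position.

Here is the step as drawn: `COC[C:1]1=[C:2](C)[CH2:8][S@:9](=O)[O:3][CH2:7]1>>COC[C:1]([C:2](C)=[CH2:8])=[CH2:7].O=[S:9]=[O:3]`. As drawn, from left to right, this step is a retro-hetero-Diels-Alder loss of sulfur dioxide from a sultine to a diene.

Read the left side with me. The ring holds six atoms, C1, C2, C8, S9, O3 and C7, and C7 closes it back onto C1. C1 and C2 share the double bond. C1 carries the methoxymethyl group, C2 carries a methyl group, and S9 carries one further oxygen outside the ring. What must change? Two bonds break, C8-S9 and C7-O3. C2-C1 drops to a single bond, C8-C2 and C1-C7 each rise to a double bond, and O3-S9 rises to a double bond. That leaves the diene `C=C(C)C(=C)COC` and `O=S=O` on the right.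

Which of the two breaking bonds should stretch further? The forecaster reasoned that C7-O3 would be the stronger and shorter bond. It reasoned that C8-S9 would be the weaker one and should be stretched further at the transition state. And how high should the climb be? The forecaster reasoned that two bonds would be partly broken at the top. It expected the new conjugation and the very stable small molecule to pay back some of that loss. It guessed a barrier from that balance, and it guessed a length for each breaking bond. It expected a central transition state.

Now turn to the calculation. The transition state it finds is exo, with the reacting atoms in a ring of six. Begin with the two bonds that must go: the calculation has C8-S9 measuring 1.89 Å at the reactant end of the path and C7-O3 measuring 1.44 Å. How long are they at the top of the pass? The optimised structure has C8-S9 measuring 2.28 Å at the transition state. The forecast of 2.50 Å for C8-S9 came out 0.22 Å too long. The same structure has C7-O3 measuring 1.96 Å. The forecast of 2.10 Å for C7-O3 came out 0.14 Å too long, which counts as a hit. The guess that C8-S9 would be stretched further did not hold: it is still the longer bond, but C7-O3 has lengthened more.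

Lengths are one measure, so let us add a second. Before you read any bond order, fix the terms: the bond orders are of Wiberg's kind, in the IAO basis and the charges are IAO charges, at B3LYP-D3(BJ)/def2-SVP. What do the atoms of the new sulfur dioxide look like? O3 carries -0.56 e on O3 at the reactant end of the path, and you then meet -0.67 e on O3 at the transition state. S9 carries 1.24 e on S9 at the reactant end of the path, and you then meet 1.25 e on S9 at the transition state. And the bonds at the saddle point? The bond order of C8-S9 at the transition state, 0.43, and that of C7-O3, 0.41, are about the same. Around the ring you read a bond order of 1.37 for C8-C2 at the transition state, a bond order of 1.39 for C1-C7 and a bond order of 1.37 for C2-C1. Between oxygen and sulfur there is a bond order of 1.10 for O3-S9.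

How far has the step come? C8-S9 has covered 50% of the way to its product bond order. Likewise, C7-O3 has covered 56% of the way to its product bond order. The two breaking bonds have made 53% of their change in bond order on average. The calculation also reports a synchronicity of 0.95 at the transition state. The path has a single stage. The blind forecast that the transition state would be central holds: the saddle point is central.

Last comes the energy. Energies are given in electronic energy at M06-2X/def2-TZVP//B3LYP-D3(BJ)/def2-SVP in the gas phase and a barrier is counted from the minimum at the reactant end of the path, unless something else is named. What separates the two ends of the path? You get a reaction energy that comes to 3.7 kcal/mol in electronic energy between the minima at the two ends of the path at M06-2X/def2-TZVP//B3LYP-D3(BJ)/def2-SVP in the gas phase. What does a surrounding continuum do to the climb? At B3LYP-D3(BJ)/def2-SVP, in electronic energy, the SMD (solvation model based on density) continuum model of acetonitrile in place of the gas phase moves the barrier, counted from the reactant at its lowest located minimum, by 0.3 kcal/mol: the two values count as about the same. For the other medium, at B3LYP-D3(BJ)/def2-SVP, in electronic energy, the SMD (solvation model based on density) continuum model of toluene in place of the gas phase moves the barrier, counted from the reactant at its lowest located minimum, by 0.0 kcal/mol: the two values count as about the same. So how high is the saddle point? The barrier in electronic energy above the minimum at the reactant end of the path in the gas phase, always with the saddle point and the minima on both sides as optimised at B3LYP-D3(BJ)/def2-SVP, comes to 18.3 kcal/mol at B3LYP-D3(BJ)/def2-SVP, 18.2 kcal/mol at B3LYP/6-31G(d), 23.9 kcal/mol at ωB97X-D/6-311+G(d,p), 22.5 kcal/mol at ωB97X-D/def2-TZVP and 23.6 kcal/mol at M06-2X/def2-TZVP. The blind forecast of 31.0 kcal/mol for the barrier in electronic energy above the minimum at the reactant end of the path at M06-2X/def2-TZVP//B3LYP-D3(BJ)/def2-SVP in the gas phase came out 7.4 kcal/mol too high.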